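`C[C:6](C)=[N+:4]=[N-:1].CCO[CH:8]=[C:3](C)C>>CCO[C@@H:8]1[N:1]=[N:4][C:6](C)(C)[C:3]1(C)C`

`C[C:6](C)=[N+:4]=[N-:1].C[C:3](C)=[CH:8]CC#N>>C[C:6]1(C)[N:4]=[N:1][C@@H:8](CC#N)[C:3]1(C)C`

Each of the two reactions drawn here, read from left to right, is a 1,3-dipolar cycloaddition of a diazo compound to an alkene.

The ethoxy member and the cyanomethyl member share one partner, the diazo compound of acetone, in which C6 carries two methyl groups and is joined to N4, with N1 at the end of the chain. Each alkene has the same carbon framework around its double bond: C3 carries two methyl groups and is double-bonded to C8, and C8 carries one hydrogen. Two bonds form, C6-C3 and N1-C8, and these close the ring. C3-C8 drops to a single bond, and C6-N4 drops to a single bond. No atom leaves in either reaction. The one change sits on C8, an atom that takes on a new bond: the ethoxy member has an ethoxy group there, attached through its oxygen, and the cyanomethyl member has a cyanomethyl group, attached through its methylene carbon, with the cyano group on that carbon. Each product is a five-membered ring of three carbons and two nitrogens, running C3, C6, N4, N1, C8, with a double bond between N1 and N4. C3 and C6 each keep their two methyl groups, and C8 is drawn as a stereocentre.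

The geometries come from B3LYP-D3(BJ)/def2-SVP for both kinds of energy, the harmonic frequencies from the same level; a barrier means, for both members, the height above the separated molecules; the level B3LYP-D3(BJ)/def2-SVP and the gas phase apply to every barrier here; no lower barrier is named where the two lie within 1.0 kcal/mol; 298.15 K and 1 atm, ideal gas, are the conditions of the free energies; from two separated molecules a barrier in free energy also counts the free motion that is lost when the two move as one at the saddle point, which the electronic energy leaves out.

The ethoxy member comes to a barrier of 14.3 kcal/mol in electronic energy, the cyanomethyl member to one of 10.6 kcal/mol: the two lie 3.7 kcal/mol apart, and the cyanomethyl member has the lower barrier.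

In free energy the barrier is 29.6 kcal/mol for the ethoxy member and 27.4 kcal/mol for the cyanomethyl member; the cyanomethyl member's is the lower by 2.2 kcal/mol.

Between electronic energy and free energy the two barriers move by +15.3 kcal/mol (the ethoxy member) and +16.8 kcal/mol (the cyanomethyl member): the gap (the cyanomethyl member's barrier less the ethoxy member's) goes from -3.7 kcal/mol to -2.2 kcal/mol and so moves by 1.5 kcal/mol.

Among 144 counted pairs that 164 reactions of the class form, a gap moves by 0.6 kcal/mol in the median where a barrier moves by 13.8 kcal/mol (sizes alone), and by 0.9 kcal/mol or less in eight pairs of ten; the order that is called in electronic energy, in 120 pairs, stands in free energy in 116, is turned round in none and is too close to call in 4; the class's count takes in this pair too.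

Where a further pair of the class comes in, take the gap in electronic energy as the estimate of the gap in free energy, usually to within 0.9 kcal/mol; the barriers themselves move at least twice as far: 13.8 kcal/mol in the median against 0.6 kcal/mol; none of these numbers says how accurate the harmonic treatment is.

Worked on this pair: a move of 1.5 kcal/mol, beyond the allowance of 0.9 kcal/mol; the order of the two holds, with the cyanomethyl member the lower in electronic energy as in free energy.

How often such an estimate holds was counted on some computed cases of the class; for further cases it may hold less often.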